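From `O=[C:4]1[CH2:6][C@@H:1](c2cccc(C(F)(F)F)c2)[O:5]1>>O=[C:4]=[CH2:6].FC(F)(F)c1cccc([CH:1]=[O:5])c1`, the bonds to break are C6-C1 and O5-C4, and no bond forms between atoms that are unbonded in the reactant. The step drawn here, read from left to right, is a [2+2] cycloreversion of a beta-lactone to a ketene and a carbonyl compound.

The reactant `O=[C:4]1[CH2:6][C@@H:1](c2cccc(C(F)(F)F)c2)[O:5]1` contains a four-membered ring of three carbons and one oxygen. In this ring, the carbonyl carbon C4 carries an exocyclic oxygen by a double bond and is singly bonded to the methylene carbon C6 and to the ring oxygen O5. C1 is singly bonded to C6 and O5, and it bears one hydrogen and an aryl ring. That aryl ring carries a trifluoromethyl group meta to C1. C1 is the stereocentre of the reactant, and one enantiomer is drawn. The product side consists of two separate molecules. One is ketene, `[CH2:6]=[C:4]=O`, in which C4 is doubly bonded to its oxygen and to C6, while C6 bears two hydrogens. The other is the aldehyde `[O:5]=[CH:1]c1cccc(C(F)(F)F)c1`, in which C1 is the formyl carbon, bearing the hydrogen and the aryl ring. C6-C4 rises to a double bond. C1-O5 also rises to a double bond. O5 is bonded to two carbons in the reactant and to C1 alone in the aldehyde. The aldehyde has no stereocentre.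

Only the level of the energy changes: the geometries are those of B3LYP-D3(BJ)/def2-SVP; a reaction energy is the difference between the separate, relaxed molecules of the two sides; electronic energies in the gas phase are used throughout. This step's reaction energy reads 22.6 kcal/mol at B3LYP/def2-SVP and 26.9 kcal/mol at B3LYP-D3(BJ)/def2-SVP: a shift of +4.3 kcal/mol. In this class, with 167 steps counted, the same change of level shifts the reaction energy by +5.4 kcal/mol in the median, by +3.8 kcal/mol to +6.6 kcal/mol in eight of ten; among those counted, this step lies inside that span. With a further step of this class in hand, its reaction energy at B3LYP/def2-SVP plus 5.4 kcal/mol stands for the one at B3LYP-D3(BJ)/def2-SVP, with a margin of 1.6 kcal/mol, that span's farthest reach from its median; it is the shift's spread that the margin measures: how near either level comes to the true value is another matter. Worked on this step, 22.6 kcal/mol plus 5.4 kcal/mol makes 28.0 kcal/mol, where B3LYP-D3(BJ)/def2-SVP gives 26.9 kcal/mol; the difference, 1.1 kcal/mol, is inside the margin.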